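`C[C:6](=O)[O:4]/[CH:5]=[N:7]/c1ccccc1>>C[C:6](=O)[N:7](c1ccccc1)[CH:5]=[O:4]`

`C[C:6](=O)[O:4]/[CH:5]=[N:7]/c1ccc([N+](=O)[O-])cc1>>C[C:6](=O)[N:7](c1ccc([N+](=O)[O-])cc1)[CH:5]=[O:4]`

The pair shown is made of two reactions of a single class: from left to right as drawn, a Mumm rearrangement each time.

The single change between the two structures is one substituent on the aromatic ring: where the phenyl member has a hydrogen at the ring carbon opposite the carbon bonded to N7, the 4-nitrophenyl member has a nitro group. On the left-hand side of each reaction stands one molecule. Its acetyl group is attached through the carbonyl carbon C6 to O4, O4 is bonded to C5, a carbon bearing one hydrogen, and C5 is double-bonded to N7, which carries the aryl ring. On the right-hand side stands an isomer of that molecule, in which N7 bears three carbon substituents: the acetyl group through C6, a formyl group through C5, and the aryl ring. In both reactions the right-hand side has a bond that the left-hand side lacks, N7-C6, and O4-C6 is gone. Two further bonds differ as drawn: C5-O4 rises to a double bond, and C5-N7 drops to a single bond. The aryl ring is bonded directly to N7 on each side, and thus stands on an atom whose bonds change. The nitro group of the 4-nitrophenyl member stands further off, at the far end of that ring on each side, bonded to none of the atoms C5, C6, O4 or N7.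

Right-hand side less left-hand side, taken between the reactant and the product, each at its lowest located minimum: that is either member's reaction energy; the four reaction energies are electronic energies, computed for the gas phase; reaction energies are ranked with their signs, the more negative being the lower, and not ranked at 1.0 kcal/mol or less apart; at neither level is a structure relaxed again: reactants and products stand as optimised at B3LYP-D3(BJ)/def2-SVP.

The phenyl member has a reaction energy of -15.0 kcal/mol at M06-2X/def2-TZVP, the 4-nitrophenyl member one of -8.4 kcal/mol; the two differ by 6.6 kcal/mol, with the phenyl member the lower.

At ωB97M-V/def2-TZVP, -16.4 kcal/mol is computed as the reaction energy of the phenyl member, -9.8 kcal/mol as that of the 4-nitrophenyl member; the two differ by 6.6 kcal/mol, with the phenyl member the lower.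

The difference, the 4-nitrophenyl member's reaction energy less the phenyl member's, is itself a reaction energy: that of a formal exchange, the 4-nitrophenyl member's reaction run forwards and the phenyl member's run backwards.

On going from M06-2X/def2-TZVP to ωB97M-V/def2-TZVP the reaction energy of the phenyl member shifts by -1.4 kcal/mol, the one of the 4-nitrophenyl member by -1.4 kcal/mol: the difference stays at +6.6 kcal/mol, the same to the tenth.

In this class, where 136 pairs of 109 reactions are counted, the median shift of a reaction energy is 0.3 kcal/mol in size, the median change of a difference 0.2 kcal/mol; eight in ten differences change by 1.0 kcal/mol or less; 103 pairs can be ranked at M06-2X/def2-TZVP, and at ωB97M-V/def2-TZVP the ranking is unchanged in 102, reversed in none and lost, as too close, in 1; that count includes this pair.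

Given a further pair from this class, the difference at ωB97M-V/def2-TZVP can be put equal to the one at M06-2X/def2-TZVP, a rule that is off by 1.0 kcal/mol or less eight times out of ten; of the 103 ranked pairs the ranking survives in 102; for a single reaction energy the median shift is 0.3 kcal/mol, above the difference's 0.2 kcal/mol yet under two times that; the counts compare one setting with the other and give no verdict on either level.

In this pair the difference is the same to the tenth at both settings, within the rule's 1.0 kcal/mol; the ranking is the same both times: the phenyl member lies lower at M06-2X/def2-TZVP and at ωB97M-V/def2-TZVP.

How often such an estimate holds was counted on some computed cases of the class; for further cases it may hold less often.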